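`C[C:4](C)=[CH:3]/[N:5]=[C:9](/N)O`

Two methyl groups sit on C4, one hydrogen on C3, and a hydroxyl group and an amino group on C9 in the open-chain reactant of the step `C[C:4](C)=[CH:3]/[N:5]=[C:9](/N)O>>C[C:4]1(C)[CH:3]=[N:5][C:9]1(N)O`. A carbon-carbon bond forms, a carbon-nitrogen single bond becomes a double bond, a carbon-carbon double bond becomes a single bond and a carbon-nitrogen double bond becomes a single bond: this step and the other members of its class, steps that start from one molecule, taken from a public data set and computed anew, share this pattern of bonds. The class takes in which changing bonds share an atom and leaves out all else in a structure; in size the members go up to 10 non-hydrogen atoms.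

The reactant is one neutral molecule built on a chain of four atoms, C4, C3, N5 and C9. C9 is bonded to three atoms other than carbon: N5, the amino nitrogen and the hydroxyl oxygen. The carbon-carbon double bond C4-C3 and the carbon-nitrogen double bond C9-N5 stand at the two ends of the chain, with the single bond C3-N5 between them. The end atoms, C4 and C9, share no bond in the reactant, and C9-C4 forms in the step. C4-C3 drops to a single bond, C3-N5 rises to a double bond, and C9-N5 drops to a single bond. New in the product `C[C:4]1(C)[CH:3]=[N:5][C:9]1(N)O` is a four-membered ring closed by C9-C4: C4 now bears two methyl groups beside its ring bonds to C3 and C9, C3 bears one hydrogen, and C9, bonded to C4 and N5, bears the hydroxyl and amino groups.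

Counted from the minimum at the reactant end of the path: electronic energies, gas phase, geometries from B3LYP-D3(BJ)/def2-SVP throughout. At B3LYP/def2-SVP this step's barrier is 55.3 kcal/mol, at B3LYP-D3(BJ)/def2-SVP 54.6 kcal/mol: a move by -0.7 kcal/mol. That move has a median of -0.3 kcal/mol in its class (289 steps computed alike) and runs from -0.8 kcal/mol to +0.1 kcal/mol in eight of ten: this step lies inside that span. The class's median move is small, -0.3 kcal/mol, so it is the allowance that counts; for a next step of this class computed alike, add the class's median to its barrier at B3LYP/def2-SVP and allow 0.5 kcal/mol either way for the barrier at B3LYP-D3(BJ)/def2-SVP: of the steps counted, eight of ten or more bear that out. For this step the sum of 55.3 kcal/mol and the median is 55.0 kcal/mol; the barrier at B3LYP-D3(BJ)/def2-SVP is 54.6 kcal/mol, 0.4 kcal/mol away, within the allowance; without the median the distance is 0.7 kcal/mol. This step belongs to the 289 steps counted.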